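Here is the step: `C[N+:1]([CH-:7][C:4](Oc1ccccc1)=[CH2:6])=[CH2:5]>>C[N:1]1[CH:7]=[C:4](Oc2ccccc2)[CH2:6][CH2:5]1`. You have to make one bond, C5-C6, and the drawing shows no bond that breaks outright. What else changes in the drawing? N1-C5 drops to a single bond. C4-C6 drops to a single bond too. C7-C4 rises to a double bond. Now read the formal charges: the reactant `[CH2:6]=[C:4]([CH-:7][N+:1](=[CH2:5])C)Oc1ccccc1` has a plus on N1 and a minus on C7, and the product `CN1C=C(Oc2ccccc2)CC1` has neither. Count the ring in that product: five atoms, one of them nitrogen.

As drawn, from left to right, this step is a 1,5-electrocyclisation of a C-vinyl azomethine ylide.

So what do you want to know? How high is the barrier? And when somebody quotes "the barrier", which number is meant: counted from where, and with which method?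

Let us fix one number as our reference. Unless something else is named, an energy here is an electronic energy at ωB97M-V/def2-TZVP on geometries from B3LYP-D3(BJ)/def2-SVP in the gas phase, and a barrier is counted from the reactant at its lowest located minimum. For this step the calculation gives an 11.4 kcal/mol barrier in electronic energy above the reactant at its lowest located minimum at ωB97M-V/def2-TZVP//B3LYP-D3(BJ)/def2-SVP in the gas phase.

Now the starting point of the count. One molecule goes in, so there are no separated partners to count from. What other zero is there? The minimum at the reactant end of the path is a starting point of its own, and from there the computed path has an 11.4 kcal/mol barrier in electronic energy above the minimum at the reactant end of the path at ωB97M-V/def2-TZVP//B3LYP-D3(BJ)/def2-SVP in the gas phase.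

Next, hold the geometries still and change the method. What does each method give? The barrier in electronic energy above the reactant at its lowest located minimum in the gas phase, always with the saddle point and the minima on both sides as optimised at B3LYP-D3(BJ)/def2-SVP, comes to 11.9 kcal/mol at B3LYP-D3(BJ)/def2-SVP, 11.7 kcal/mol at PBE0-D3(BJ)/def2-TZVP, 11.1 kcal/mol at ωB97X-D/def2-SVP, 12.4 kcal/mol at ωB97X-D/def2-TZVP and 11.4 kcal/mol at ωB97M-V/def2-TZVP.

How far does each one stand from the method that built the geometries? One at a time, in electronic energy in the gas phase, the change from B3LYP-D3(BJ)/def2-SVP to PBE0-D3(BJ)/def2-TZVP//B3LYP-D3(BJ)/def2-SVP moves the barrier, counted from the reactant at its lowest located minimum, by 0.2 kcal/mol, which counts as about the same. Next, in electronic energy in the gas phase, the change from B3LYP-D3(BJ)/def2-SVP to ωB97X-D/def2-SVP//B3LYP-D3(BJ)/def2-SVP moves the barrier, counted from the reactant at its lowest located minimum, by 0.8 kcal/mol, which counts as about the same. Then, in electronic energy in the gas phase, the change from B3LYP-D3(BJ)/def2-SVP to ωB97X-D/def2-TZVP//B3LYP-D3(BJ)/def2-SVP moves the barrier, counted from the reactant at its lowest located minimum, by 0.5 kcal/mol, which counts as about the same.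

Last come the continuum solvent models. What happens to the barrier once the molecule is placed in a continuum? Taking them in turn, going from the gas phase to a conductor-like polarizable continuum model of acetonitrile at B3LYP-D3(BJ)/def2-SVP, in electronic energy, moves the barrier, counted from the reactant at its lowest located minimum, by 0.5 kcal/mol, which counts as about the same. Then, going from the gas phase to the SMD (solvation model based on density) continuum model of acetonitrile at B3LYP-D3(BJ)/def2-SVP, in electronic energy, moves the barrier, counted from the reactant at its lowest located minimum, by 0.1 kcal/mol, which counts as about the same. Next, going from the gas phase to a conductor-like polarizable continuum model of toluene at B3LYP-D3(BJ)/def2-SVP, in electronic energy, moves the barrier, counted from the reactant at its lowest located minimum, by 0.3 kcal/mol, which counts as about the same. Finally, going from the gas phase to the SMD (solvation model based on density) continuum model of toluene at B3LYP-D3(BJ)/def2-SVP, in electronic energy, moves the barrier, counted from the reactant at its lowest located minimum, by 0.1 kcal/mol, which counts as about the same.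

Where does the step lead? The step has a reaction energy in electronic energy between the minima at the two ends of the path at B3LYP-D3(BJ)/def2-SVP in the gas phase that comes to -33.2 kcal/mol. It also has a reaction energy in electronic energy between the minima at the two ends of the path at ωB97M-V/def2-TZVP//B3LYP-D3(BJ)/def2-SVP in the gas phase that comes to -38.9 kcal/mol.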